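In `CC[S:9][O:2][CH2:6][C:3]#[C:4]C1OCCO1>>CC[S@@:9](=[O:2])[C:4](C1OCCO1)=[C:3]=[CH2:6]`, an ethyl group sits on S9, and the other neighbour of S9 is O2. O2 is bonded to the methylene carbon C6, and C6 to the alkyne carbon C3. The other alkyne carbon, C4, carries a ring of five atoms with two oxygens in it, attached through the carbon that stands between those oxygens.

What changes from one side to the other? C4-S9 forms and C6-O2 breaks. C3-C6 rises to a double bond, and O2-S9 rises to a double bond. C4-C3 is triple on the left and double on the right, so C4 and C6 end up at the two ends of a chain of cumulated double bonds. As drawn, from left to right, this step is a [2,3]-sigmatropic rearrangement of a propargylic sulfenate to an allenyl sulfoxide.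

Where were the structures found? The saddle point and the minima on both sides were optimised at B3LYP-D3(BJ)/def2-SVP in gas phase. At that saddle point the reacting atoms S9, O2, C6, C3 and C4 form a ring of five atoms. Every other level here is a single point on those structures.

How high is the barrier at the geometry's own level? Unless something else is named, an energy here is an electronic energy at B3LYP-D3(BJ)/def2-SVP in the gas phase and a barrier is counted from the reactant at its lowest located minimum. On that footing the step has a barrier of 17.8 kcal/mol at B3LYP-D3(BJ)/def2-SVP in the gas phase, in electronic energy, above the reactant at its lowest located minimum.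

What does a second level make of the same structures? The calculation returns a barrier of 15.6 kcal/mol at B3LYP-D3(BJ)/6-31G(d)//B3LYP-D3(BJ)/def2-SVP in the gas phase, in electronic energy, above the reactant at its lowest located minimum. And the remaining level? Here the step carries a barrier of 14.5 kcal/mol at ωB97M-V/def2-TZVP//B3LYP-D3(BJ)/def2-SVP in the gas phase, in electronic energy, above the reactant at its lowest located minimum.

Which sign does the energy of the whole step take? The geometry's own level returns a 1.8 kcal/mol reaction energy at B3LYP-D3(BJ)/def2-SVP in the gas phase, in electronic energy, between the reactant and the product, each at its lowest located minimum. Next in the same order stands a -1.3 kcal/mol reaction energy at B3LYP-D3(BJ)/6-31G(d)//B3LYP-D3(BJ)/def2-SVP in the gas phase, in electronic energy, between the reactant and the product, each at its lowest located minimum. The remaining level ends the set with a -7.0 kcal/mol reaction energy at ωB97M-V/def2-TZVP//B3LYP-D3(BJ)/def2-SVP in the gas phase, in electronic energy, between the reactant and the product, each at its lowest located minimum.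

How far apart do the barriers lie, level by level? For the second level, with B3LYP-D3(BJ)/def2-SVP as the reference, B3LYP-D3(BJ)/6-31G(d)//B3LYP-D3(BJ)/def2-SVP gives a barrier, counted from the reactant at its lowest located minimum, that is 2.2 kcal/mol lower, in electronic energy in the gas phase. And for the third, with B3LYP-D3(BJ)/def2-SVP as the reference, ωB97M-V/def2-TZVP//B3LYP-D3(BJ)/def2-SVP gives a barrier, counted from the reactant at its lowest located minimum, that is 3.3 kcal/mol lower, in electronic energy in the gas phase.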